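`C[O:8][C:6]Cl.C[Si](C)(C)C[SiH3:7]`

Let us start with the left side of the board. C6 carries two groups, a chlorine and the methoxy oxygen O8, and it has no hydrogen of its own. Si7 carries three hydrogens, one of which we label H7, and a methylene group, and that methylene in turn bears the trimethylsilyl group. Here is the step as drawn: `C[O:8][C:6]Cl.C[Si](C)(C)C[SiH3:7]>>C[Si](C)(C)C[SiH2:7][C@H:6](Cl)[O:8]C`.

The step drawn here, read from left to right, is an insertion of a singlet carbene into the Si-H bond of a hydrosilane.

Reading across the arrow, C6-Si7 forms, C6-H7 forms and Si7-H7 breaks. On the right side C6 has four neighbours: the chlorine, O8, Si7 and the former H7. Si7 keeps its methylene group and its two remaining hydrogens.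

We locate the saddle point and the minima on both sides at B3LYP-D3(BJ)/def2-SVP, and every other level on our list is a single point on those geometries. That leaves us with questions to write up. How high does the saddle point stand above the separated molecules? How far does that number differ from level to level, and how far does the reaction energy of the step differ?

Here the level is B3LYP-D3(BJ)/def2-SVP in the gas phase, energies are told in electronic energy and a barrier is measured from the separated molecules, save where something else is named.

We write down the shifts before the barriers themselves, taking the levels one family of names at a time. To begin, set against B3LYP-D3(BJ)/def2-SVP, PBE0-D3(BJ)/def2-SVP//B3LYP-D3(BJ)/def2-SVP lowers the barrier, counted from the separated molecules, by 3.7 kcal/mol; both barriers are in electronic energy in the gas phase. Next on the board, set against B3LYP-D3(BJ)/def2-SVP, PBE0-D3(BJ)/def2-TZVP//B3LYP-D3(BJ)/def2-SVP lowers the barrier, counted from the separated molecules, by 2.4 kcal/mol; both barriers are in electronic energy in the gas phase. We add beneath it that set against B3LYP-D3(BJ)/def2-SVP, ωB97X-D/def2-SVP//B3LYP-D3(BJ)/def2-SVP raises the barrier, counted from the separated molecules, by 1.8 kcal/mol; both barriers are in electronic energy in the gas phase. Then, set against B3LYP-D3(BJ)/def2-SVP, ωB97X-D/def2-TZVP//B3LYP-D3(BJ)/def2-SVP raises the barrier, counted from the separated molecules, by 3.1 kcal/mol; both barriers are in electronic energy in the gas phase. For the last of the single points, set against B3LYP-D3(BJ)/def2-SVP, ωB97M-V/def2-TZVP//B3LYP-D3(BJ)/def2-SVP raises the barrier, counted from the separated molecules, by 2.5 kcal/mol; both barriers are in electronic energy in the gas phase.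

Now the barriers, in the same order of levels, and we begin at home with a barrier of 5.0 kcal/mol in electronic energy above the separated molecules at B3LYP-D3(BJ)/def2-SVP in the gas phase. After that come the single points, one line each. The first of them has a barrier of 1.3 kcal/mol in electronic energy above the separated molecules at PBE0-D3(BJ)/def2-SVP//B3LYP-D3(BJ)/def2-SVP in the gas phase, and beside it stands a barrier of 7.4 kcal/mol in electronic energy above the complex of the two partners at PBE0-D3(BJ)/def2-SVP//B3LYP-D3(BJ)/def2-SVP in the gas phase. Keep basis-set superposition in mind: with a double-zeta basis, partners that sit close use each other's basis functions, so the complex and the saddle point both come out a few kcal/mol too low relative to the separated molecules. We carry on down the list in the same order. The next line carries a barrier of 2.6 kcal/mol in electronic energy above the separated molecules at PBE0-D3(BJ)/def2-TZVP//B3LYP-D3(BJ)/def2-SVP in the gas phase. Under it stands a barrier of 6.8 kcal/mol in electronic energy above the separated molecules at ωB97X-D/def2-SVP//B3LYP-D3(BJ)/def2-SVP in the gas phase. Then we write a barrier of 8.1 kcal/mol in electronic energy above the separated molecules at ωB97X-D/def2-TZVP//B3LYP-D3(BJ)/def2-SVP in the gas phase. The list of barriers closes with a barrier of 7.5 kcal/mol in electronic energy above the separated molecules at ωB97M-V/def2-TZVP//B3LYP-D3(BJ)/def2-SVP in the gas phase.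

Now the other end of the step, the product set against the two reactants, taken in the same order. We open with a reaction energy that comes to -63.6 kcal/mol in electronic energy between the separate, relaxed molecules of the two sides at B3LYP-D3(BJ)/def2-SVP in the gas phase. The first single point has a reaction energy that comes to -68.3 kcal/mol in electronic energy between the separate, relaxed molecules of the two sides at PBE0-D3(BJ)/def2-SVP//B3LYP-D3(BJ)/def2-SVP in the gas phase. Beneath it we note a reaction energy that comes to -64.8 kcal/mol in electronic energy between the separate, relaxed molecules of the two sides at PBE0-D3(BJ)/def2-TZVP//B3LYP-D3(BJ)/def2-SVP in the gas phase. The next line holds a reaction energy that comes to -65.5 kcal/mol in electronic energy between the separate, relaxed molecules of the two sides at ωB97X-D/def2-SVP//B3LYP-D3(BJ)/def2-SVP in the gas phase. Under that stands a reaction energy that comes to -61.9 kcal/mol in electronic energy between the separate, relaxed molecules of the two sides at ωB97X-D/def2-TZVP//B3LYP-D3(BJ)/def2-SVP in the gas phase. The list closes with a reaction energy that comes to -61.2 kcal/mol in electronic energy between the separate, relaxed molecules of the two sides at ωB97M-V/def2-TZVP//B3LYP-D3(BJ)/def2-SVP in the gas phase.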